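Question: which number is meant by "the barrier" when `C[CH:6]=[C:8]=O` adds to `CC(C)(C)C[CH:5]=[O:1]` to give `C[C@H]1C(=O)O[C@H]1CC(C)(C)C`?

In the ketene, C6 carries a methyl group and a hydrogen and is doubly bonded to C8, which also bears a doubly bonded oxygen. In the aldehyde, C5 carries a hydrogen and a neopentyl chain and is doubly bonded to O1. C6-C5 forms, C8-O1 forms, C6-C8 drops to a single bond and C5-O1 drops to a single bond. The product has a four-membered lactone ring.

From these structures one would expect the aldehyde oxygen to attack the central ketene carbon ahead of the carbon-carbon bond. The forecaster reasoned that this crossed approach would avoid the symmetry penalty of a four-centre approach. It expected the methyl group to raise the barrier through contact with the neopentyl chain. For the energy balance, the forecaster reasoned that two pi bonds would be traded for two sigma bonds. It expected the high-energy ketene to gain by becoming an ester-type carbonyl. The four-membered ring should cost energy against that gain. The forecaster expected the step to release energy overall.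

First the convention: the level is ωB97M-V/def2-TZVP//B3LYP-D3(BJ)/def2-SVP in the gas phase and the energies are given in electronic energy, unless something else is named; a barrier is counted from the separated molecules. The answer in those terms is a barrier of 23.2 kcal/mol in electronic energy above the separated molecules at ωB97M-V/def2-TZVP//B3LYP-D3(BJ)/def2-SVP in the gas phase. The blind forecast of 24.0 kcal/mol for the barrier in electronic energy above the separated molecules at ωB97M-V/def2-TZVP//B3LYP-D3(BJ)/def2-SVP in the gas phase lies 0.8 kcal/mol over the calculated value and counts as a hit.

The first correction is the zero-point energy, and going from electronic energy to electronic energy with zero-point energy at B3LYP-D3(BJ)/def2-SVP in the gas phase raises the barrier, counted from the separated molecules, by 1.6 kcal/mol. The enthalpy of activation is the enthalpy difference between the saddle point and the starting molecules, with thermal energy added to the electronic and zero-point terms. Next comes a barrier of 24.1 kcal/mol in enthalpy above the separated molecules at ωB97M-V/def2-TZVP//B3LYP-D3(BJ)/def2-SVP in the gas phase. The free energy follows with a barrier of 37.6 kcal/mol in free energy (harmonic, 1 atm) above the separated molecules at ωB97M-V/def2-TZVP//B3LYP-D3(BJ)/def2-SVP in the gas phase. Treating the low modes after Grimme gives a barrier of 38.1 kcal/mol in free energy (low modes after Grimme, 1 atm) above the separated molecules at ωB97M-V/def2-TZVP//B3LYP-D3(BJ)/def2-SVP in the gas phase. The molar standard state then brings a barrier of 36.2 kcal/mol in free energy (low modes after Grimme, 1 M) above the separated molecules at ωB97M-V/def2-TZVP//B3LYP-D3(BJ)/def2-SVP in the gas phase. With harmonic modes, that standard state brings a barrier of 35.7 kcal/mol in free energy (harmonic, 1 M) above the separated molecules at ωB97M-V/def2-TZVP//B3LYP-D3(BJ)/def2-SVP in the gas phase.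

Up to here every count began at the separated molecules. A second zero gives a barrier of 27.9 kcal/mol in electronic energy above the complex of the two partners at ωB97M-V/def2-TZVP//B3LYP-D3(BJ)/def2-SVP in the gas phase. Counted from the complex of the two partners the barrier in electronic energy at B3LYP-D3(BJ)/def2-SVP in the gas phase is 7.1 kcal/mol higher than counted from the separated molecules. Keep basis-set superposition in mind: with a double-zeta basis, partners that sit close use each other's basis functions, so the complex and the saddle point both come out a few kcal/mol too low relative to the separated molecules. The free-energy count from this zero comes to a barrier of 30.6 kcal/mol in free energy (low modes after Grimme, 1 M) above the complex of the two partners at ωB97M-V/def2-TZVP//B3LYP-D3(BJ)/def2-SVP in the gas phase.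

One question remains, the energy balance of the whole step. The step comes with a -34.4 kcal/mol reaction energy in electronic energy between the separate, relaxed molecules of the two sides at ωB97M-V/def2-TZVP//B3LYP-D3(BJ)/def2-SVP in the gas phase. The blind forecast of -26.0 kcal/mol for the reaction energy in electronic energy between the separate, relaxed molecules of the two sides at ωB97M-V/def2-TZVP//B3LYP-D3(BJ)/def2-SVP in the gas phase lies 8.4 kcal/mol over the calculated value.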